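What do the bonds do in `COC(=O)[C@H]1[C@H](C(F)(F)F)[C@@H:6]2[N:7]=[N:4][C@@:2]1(C)[N:9]=[N:3]2>>COC(=O)[C@H]1[C@H](C(F)(F)F)[CH:6]=[N:7][N:4]=[C:2]1C.[N:3]#[N:9]`, and what does the step come to?

Two bonds have to break, C2-N9 and N3-C6. The step drawn here, read from left to right, is a retro-Diels-Alder loss of dinitrogen from the bridged adduct of an azine and an alkene or allene.

On the left stands one molecule, a bicycle of eight ring atoms. Its bridgeheads, C2 and C6, are joined by three bridges of two atoms each: the nitrogen pair N7 and N4, the nitrogen pair N9 and N3, and a pair of saturated carbons. Each nitrogen pair is drawn with a double bond. C2 bears a methyl group, and its neighbour in the carbon bridge bears a methyl ester. C6 bears a hydrogen, and its neighbour in the carbon bridge bears the trifluoromethyl group.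

On the right stand two molecules. The loss of C2-N9 and N3-C6 frees the bridge of N9 and N3 as dinitrogen, and N9-N3 rises to a triple bond. The other molecule is a six-membered ring of C2, N4, N7, C6 and the two carbons of the saturated bridge. In this ring C2-N4 rises to a double bond, C6-N7 rises to a double bond, and N7-N4 drops to a single bond. No two atoms that are apart on the left are joined on the right: each of these changes lies in a bond already drawn. C2 and C6 are stereocentres on the left; on the right each is a carbon of a carbon-nitrogen double bond, with no configuration drawn.

Both reaction energies are differences between the separate, relaxed molecules of the two sides, product side less reactant side; throughout this class one molecule becomes two; the geometries, the harmonic frequencies and the energies all come from one level, B3LYP-D3(BJ)/def2-SVP in the gas phase; 298.15 K, every species an ideal gas at 1 atm. This step's reaction energy is -34.0 kcal/mol in electronic energy and -49.3 kcal/mol in free energy: a correction of -15.3 kcal/mol. One molecule ends as two, so vibration has turned into free motion: the entropy term alone comes to -13.1 kcal/mol; the rest of the correction, -2.2 kcal/mol, is zero-point energy and thermal enthalpy. Over all 8,144 computed steps in which one molecule becomes two, whatever their class, none larger than 24 non-hydrogen atoms, -15.1 kcal/mol is the median correction, and from -17.1 kcal/mol to -13.3 kcal/mol lie four in five; a step of an unknown class can go by this: take 15.1 kcal/mol off its electronic reaction energy, give or take 2.0 kcal/mol. That margin comes from the steps counted, most of which lose a small molecule, and does not hold for every class: many steps that split a molecule take off about 18 kcal/mol. -15.3 kcal/mol is the median correction of 538 counted steps of this one class; four in five of them lie from -15.8 kcal/mol to -14.9 kcal/mol; this step's own correction lies inside that range. The finer rule puts the reaction energy in free energy of a further step of the class at its electronic reaction energy less 15.3 kcal/mol, margin 0.5 kcal/mol, as far as that range reaches from the median; neither margin says how accurate a reaction energy is at this level: each measures the spread of the correction. This step by the coarser rule: -49.1 kcal/mol, against -49.3 kcal/mol from the calculation, a gap of 0.2 kcal/mol, inside that rule's margin of 2.0 kcal/mol. The class's rule on this step: -34.0 kcal/mol less 15.3 kcal/mol gives -49.3 kcal/mol, which is the computed value to the tenth; the nearer estimate is the class's.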